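Five atoms make up the ring in which the bonds change, and the opening demand is to see which five. In `COC(=O)[CH:1]=[N+:3]=[N-:7].CC[C:2]#[C:5]C>>CC[C:2]1=[C:5](C)[C@@H:1](C(=O)OC)[N:3]=[N:7]1` they are C1, N3 and N7 of the ester and C2 and C5 of the alkyne. Two bonds form, C1-C5 and N7-C2, while C1-N3 drops to a single bond and C2-C5 drops from a triple to a double bond. The second reaction, `COC(=O)[CH:1]=[N+:3]=[N-:7].C[C:5]#[C:2]CO>>COC(=O)[C@@H:1]1[N:3]=[N:7][C:2](CO)=[C:5]1C`, keeps every one of those atoms. Its one change is on C2: the ethyl group there is replaced by a hydroxymethyl group, while C5 keeps its methyl group and C1 its ester group. The varied group sits directly on an atom that gains a bond.

What has to be known before anything is claimed? Does a change on that atom touch the barrier at all, and in which direction? Does it touch one new bond and spare the other? Does it alter where the step ends?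

For everything that comes, unless the sentence names something else, read every energy as electronic energy at ωB97M-V/def2-TZVP on geometries from B3LYP-D3(BJ)/def2-SVP in the gas phase and every barrier as measured from the separated molecules. In the calculation, going from the ethyl member to the hydroxymethyl member lowers the barrier in electronic energy above the separated molecules at ωB97M-V/def2-TZVP//B3LYP-D3(BJ)/def2-SVP in the gas phase by 1.3 kcal/mol, from 21.4 kcal/mol to 20.1 kcal/mol.

Is one number enough? A sceptic wants to look at the saddle point of each member. Talk of how far a bond has come needs a definition, and here the bond orders are of Wiberg's kind, in the IAO basis, at B3LYP-D3(BJ)/def2-SVP. The bond to examine next is N7-C2, the one that ends on the carbon bearing the varied group, and then its partner C1-C5. For the ethyl member, C1-C5 and N7-C2 are about equally far along at the transition state of the ethyl member. Has the hydroxymethyl member shifted those shares, or the evenness of the two bonds? The calculation finds that the two members are about the same in the mean share of their change in bond order that the two forming bonds have made, the share of its change in bond order that C1-C5 has made, the share of its change in bond order that N7-C2 has made and the synchronicity, all at the transition state.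

Where on the path do the saddle points stand? Along the path, the transition state is early in both members.

What about the far end of the step, the closed ring? Here the reaction energy in electronic energy between the separate, relaxed molecules of the two sides at ωB97M-V/def2-TZVP//B3LYP-D3(BJ)/def2-SVP in the gas phase for the ethyl member, -48.5 kcal/mol, and that for the hydroxymethyl member, -49.5 kcal/mol, are about the same.

A last question concerns the method: does the comparison of barriers hang on the energy calculation chosen? Taken from the geometry calculation itself, the barrier in electronic energy above the separated molecules at B3LYP-D3(BJ)/def2-SVP in the gas phase for the ethyl member, 17.0 kcal/mol, is higher than that for the hydroxymethyl member, 15.1 kcal/mol.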